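Two new bonds have to be made in `O=[N+]([O-])c1ccc([N:2]=[N+:1]=[N-:8])cc1.CO[C:7]#[CH:4]>>CO[c:7]1[n:2](-c2ccc([N+](=O)[O-])cc2)[n:1][n:8][cH:4]1`: N2-C7 and N8-C4. Nothing is drawn as breaking outright, but N2-N1, N1-N8 and C7-C4 give up bond order along the way. Look at where the groups sit. N2 carries the nitrophenyl ring, C7 carries the methoxy group and C4 carries a hydrogen, so the azide end bearing the aryl group ties up to the alkyne carbon bearing the methoxy group. The new ring holds five atoms: N2, N1, N8, C4 and C7.

The step drawn here, read from left to right, is a 1,3-dipolar cycloaddition of an azide to an alkyne.

Anyone planning this reaction wants one number: how high is the barrier? Before trusting that number, there are two further questions. Where is it counted from? How far does it move when the method changes and the structures stay as they are?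

What follows is electronic energy at ωB97M-V/def2-TZVP on geometries from B3LYP-D3(BJ)/def2-SVP in the gas phase, with each barrier counted from the separated molecules, wherever nothing else is named. On that footing the two molecules face a barrier of 17.5 kcal/mol at ωB97M-V/def2-TZVP//B3LYP-D3(BJ)/def2-SVP in the gas phase, in electronic energy, above the separated molecules. That count starts with the azide and the alkyne apart, as they are when you weigh them out. The same saddle point also carries a barrier of 22.8 kcal/mol at ωB97M-V/def2-TZVP//B3LYP-D3(BJ)/def2-SVP in the gas phase, in electronic energy, above the complex of the two partners. The method that produced the geometries offers the same comparison. Counted from the complex of the two partners the barrier in electronic energy at B3LYP-D3(BJ)/def2-SVP in the gas phase is 7.3 kcal/mol higher than counted from the separated molecules. The depth of the complex is no sharp number here: in a double-zeta basis close partners borrow each other's basis functions, and that lowers both the complex and the transition state by a few kcal/mol against the separated molecules.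

Now keep every structure and swap only the method used for the energy. What does the barrier do? With the saddle point and the minima on both sides kept as optimised at B3LYP-D3(BJ)/def2-SVP, the barrier in electronic energy above the separated molecules in the gas phase comes to 11.2 kcal/mol at B3LYP-D3(BJ)/def2-SVP, 20.3 kcal/mol at M06-2X/def2-TZVP, 17.4 kcal/mol at ωB97X-D/6-311+G(d,p) and 17.5 kcal/mol at ωB97M-V/def2-TZVP. Against the method that made the geometries, going from B3LYP-D3(BJ)/def2-SVP to M06-2X/def2-TZVP//B3LYP-D3(BJ)/def2-SVP, in electronic energy in the gas phase, raises the barrier, counted from the separated molecules, by 9.1 kcal/mol. In the same way, going from B3LYP-D3(BJ)/def2-SVP to ωB97X-D/6-311+G(d,p)//B3LYP-D3(BJ)/def2-SVP, in electronic energy in the gas phase, raises the barrier, counted from the separated molecules, by 6.2 kcal/mol.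

Last comes the solvent, the thing a synthetic chemist picks early on. How far does the barrier move once the surroundings are modelled as one? Two solvents are on hand, each treated in two ways. The barrier, counted from the separated molecules, rises by 2.6 kcal/mol on the way from the gas phase into a conductor-like polarizable continuum model of acetonitrile, at B3LYP-D3(BJ)/def2-SVP, in electronic energy. With the second model of that solvent, the barrier, counted from the separated molecules, rises by 1.3 kcal/mol on the way from the gas phase into the SMD (solvation model based on density) continuum model of acetonitrile, at B3LYP-D3(BJ)/def2-SVP, in electronic energy. Turning to the other solvent, the barrier, counted from the separated molecules, rises by 1.4 kcal/mol on the way from the gas phase into a conductor-like polarizable continuum model of toluene, at B3LYP-D3(BJ)/def2-SVP, in electronic energy. In its second model, the barrier, counted from the separated molecules, moves by 0.1 kcal/mol on the way from the gas phase into the SMD (solvation model based on density) continuum model of toluene, at B3LYP-D3(BJ)/def2-SVP, in electronic energy: the two values count as about the same.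

Where does the step lead once the ring has closed? The step has a reaction energy of -71.7 kcal/mol at ωB97M-V/def2-TZVP//B3LYP-D3(BJ)/def2-SVP in the gas phase, in electronic energy, between the minima at the two ends of the path. The step also shows a reaction energy of -69.3 kcal/mol at B3LYP-D3(BJ)/def2-SVP in the gas phase, in electronic energy, between the minima at the two ends of the path.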